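The step to look at is `C[C:9](C)=[O+:4][CH2:3][C@@H:6](C(F)(F)F)[CH:2]=[CH2:1]>>C[C:9](C)([CH2:1]/[CH:2]=[CH:6]\C(F)(F)F)[O+:4]=[CH2:3]`. On the left, C9 carries two methyl groups and a double bond to O4, and O4 bears the positive charge. C3 is a methylene that links O4 to C6. C6 carries the trifluoromethyl group and is also joined to C2, and a double bond joins C2 to the methylene end C1.

Which bonds must change to reach the right-hand side? C9-C1 forms and C3-C6 breaks. O4-C3 rises to a double bond, and so does C6-C2. C9-O4 drops to a single bond, and so does C2-C1. The two methyl groups stay on C9, the trifluoromethyl group stays on C6, and the positive charge stands on O4 on both sides as drawn.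

As drawn, from left to right, this step is a gas-phase 2-oxonia-Cope rearrangement of an isolated homoallyl oxocarbenium ion.

Where was the geometry found? The saddle point and the minima on both sides were optimised at B3LYP-D3(BJ)/def2-SVP, and at the saddle point the reacting atoms form a ring of six atoms, a chair. Every other level here is a single point on those geometries. Three questions are open. How high is the barrier of this step at each level? How does the right-hand side lie against the left-hand side? How far does each single point stand from the geometry's own level?

Unless something else is named, an energy here is an electronic energy at B3LYP-D3(BJ)/def2-SVP in the gas phase, and a barrier is counted from the reactant at its lowest located minimum. For the optimised structures themselves, the calculation gives a 19.7 kcal/mol barrier in electronic energy above the reactant at its lowest located minimum at B3LYP-D3(BJ)/def2-SVP in the gas phase. The first single point yields a 17.9 kcal/mol barrier in electronic energy above the reactant at its lowest located minimum at B3LYP-D3(BJ)/6-31G(d)//B3LYP-D3(BJ)/def2-SVP in the gas phase. With another functional and another basis set, the second single point arrives at a 20.1 kcal/mol barrier in electronic energy above the reactant at its lowest located minimum at M06-2X/def2-TZVP//B3LYP-D3(BJ)/def2-SVP in the gas phase.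

Now the two sides of the step. The optimised minima give a reaction energy in electronic energy between the separate, relaxed molecules of the two sides at B3LYP-D3(BJ)/def2-SVP in the gas phase that comes to 17.6 kcal/mol. From the first single point comes a reaction energy in electronic energy between the separate, relaxed molecules of the two sides at B3LYP-D3(BJ)/6-31G(d)//B3LYP-D3(BJ)/def2-SVP in the gas phase that comes to 17.2 kcal/mol. The second single point yields a reaction energy in electronic energy between the separate, relaxed molecules of the two sides at M06-2X/def2-TZVP//B3LYP-D3(BJ)/def2-SVP in the gas phase that comes to 18.0 kcal/mol.

That leaves the distance of each single point from the geometry's own level, taken in the same order. In electronic energy in the gas phase, the change from B3LYP-D3(BJ)/def2-SVP to B3LYP-D3(BJ)/6-31G(d)//B3LYP-D3(BJ)/def2-SVP lowers the barrier, counted from the reactant at its lowest located minimum, by 1.8 kcal/mol. For the second single point, in electronic energy in the gas phase, the change from B3LYP-D3(BJ)/def2-SVP to M06-2X/def2-TZVP//B3LYP-D3(BJ)/def2-SVP moves the barrier, counted from the reactant at its lowest located minimum, by 0.4 kcal/mol, which counts as about the same.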